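The question asks which bonds change in the reaction `[BH3-:7][NH3+:6].C[C:4](Cc1ccco1)=[O:2]>>[BH2:7][NH2:6].C[C@@H:4](Cc1ccco1)[OH:2]` and how high the barrier of this step is.

Two bonds have to form and two have to break: H6-O2 forms, H7-C4 forms, H6-N6 breaks, B7-H7 breaks. In the same step C4-O2 drops to a single bond.

The structures show where these atoms stand. The partner `[BH3-:7][NH3+:6]` is one boron-nitrogen unit: B7 carries three hydrogens and a formal negative charge, and N6 carries three hydrogens and a formal positive charge. H7 is one of the hydrogens on B7, and H6 is one of those on N6. The partner `C[C:4](=[O:2])Cc1ccco1` is a ketone: C4 is the carbonyl carbon, doubly bonded to O2, and it bears a methyl group and a methylene group that links it to a furan ring. The furan ring has five members, one of them oxygen, and no bond in it changes.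

Reading across the arrow, H7 goes from B7 to C4, and H6 goes from N6 to O2. The boron-nitrogen unit hands over two hydrogens, one from each of its two heavy atoms, and the ketone takes both, one at each end of its carbonyl group. The product `C[C@H:4]([OH:2])Cc1ccco1` is a secondary alcohol: C4 now holds the methyl carbon, the methylene carbon, the former H7 and O2, it is drawn with one defined configuration, and O2 carries the former H6. The product `[BH2:7][NH2:6]` has two hydrogens on B7 and two on N6, and it is drawn with no formal charge on either atom.

What remains is the height of the step.

No structure was relaxed in a solvent: each number there rests on single points at the gas-phase geometries and is set against the gas phase; energies are electronic, at B3LYP-D3(BJ)/def2-SVP, the barrier counted from the complex of the two partners; 0.5 kcal/mol or less counts as about the same. For this saddle point the calculation gives a barrier of 12.1 kcal/mol in the gas phase. This is the saddle point at which H7 passes from B7 to C4 and H6 passes from N6 to O2. Acetonitrile raises the barrier by 4.2 kcal/mol in the conductor-like model and raises it by 5.9 kcal/mol in SMD. Toluene raises the barrier by 2.4 kcal/mol in the conductor-like model and raises it by 2.8 kcal/mol in SMD. Of the two solvents in the conductor-like model, acetonitrile gives the higher barrier, by 1.8 kcal/mol. The charges are IAO charges. The named atoms are O2 and C4 of the carbonyl group, B7 and N6 of the boron-nitrogen unit, and the hydrogens H6 and H7; at them H6-N6 breaks, B7-H7 breaks, H6-O2 forms, H7-C4 forms and C4-O2 drops to a single bond. The named atoms bear 0.13 e less charge, whatever its sign, at the transition state than at the reactant end of the path. Take 100 steps computed alike whose named atoms bear over 0.10 e less charge, signs aside, at the transition state: acetonitrile in the conductor-like model lowers the barrier in 30 of them, leaves it about the same in 35 and raises it in 35; this step is among the 35 with the higher barrier; in SMD acetonitrile raises this step's barrier.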